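The forecaster could see the two drawn structures, the list of bonds that change, and the kind of energy that was asked for; no energy, length or bond order of the calculation was at hand. The reactant `CC(C)O[C:3]#[C:1][CH2:9][O:2][CH:7]=[CH2:4]` is an ether in which O2 links a vinyl group, C7 and C4, to the methylene carbon C9, and C9 is attached to the triple bond between C1 and C3. C3 bears an isopropoxy group. In the product `CC(C)O[C:3]([CH2:4][CH:7]=[O:2])=[C:1]=[CH2:9]` the carbon chain has been joined up anew. C4-C3 forms and O2-C9 breaks. C7-O2 rises to a double bond, C9-C1 rises to a double bond, C1-C3 drops to a double bond, and C4-C7 drops to a single bond. The reacting atoms C4, C7, O2, C9, C1 and C3 can be read as a ring of six atoms.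

From these structures the forecaster pictured a single pericyclic event with no intermediate. The forecaster reasoned that the isopropoxy group on C3 would support positive character growing at that carbon, and that O2 could carry the negative character of its partly cleaved bond to C9. The barrier was therefore expected to lie below that of a plain hydrocarbon analogue. The forecaster argued that the triple bond would force an arrangement away from the chair shape of the all-olefinic case, so that both changing bonds should be long at the saddle point. Bond making and bond breaking were thought to be in balance, so that the transition state should be central.

Geometry comes before energy. In the optimised saddle point the new carbon-carbon contact appears as C4-C3 at 2.19 Å at the transition state, against C4-C3 at 1.52 Å at the product end of the path. For this distance, the blind forecast of 2.25 Å for C4-C3 at the transition state came out 0.06 Å too long, which counts as a hit. The ether bond starts with O2-C9 at 1.43 Å at the reactant end of the path, and the saddle point has O2-C9 at 1.80 Å at the transition state. The forecast of 1.98 Å for O2-C9 came out 0.18 Å too long.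

How much each bond has changed is a matter of bond orders, and a convention is needed: bond orders are Wiberg bond orders in the IAO basis and charges are IAO charges, at B3LYP-D3(BJ)/def2-SVP. By that count C4-C3 has made 33% of its change in bond order at the transition state, and O2-C9 has made 45% of its change in bond order. The other four bonds of the ring can be followed in the same way; the calculation shows a C7-O2 bond order of 1.36 and a C4-C7 bond order of 1.51 on the vinyl ether side, a C9-C1 bond order of 1.39 and a C1-C3 bond order of 2.23 on the alkyne side. Computed along the path, the path runs in one stage. Over the pair of bonds that are made and cleaved, on average the two forming and breaking bonds stand at 39% of their change in bond order at the transition state. On the place of the saddle point along the path, the blind forecast that the transition state would be central does not hold: the saddle point is early.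

What remains is the height of the climb. The convention for the energies: barriers are counted from the reactant at its lowest located minimum; unless something else is named they are given in free energy (low modes after Grimme, 1 atm), in the gas phase, at ωB97M-V/def2-TZVP//B3LYP-D3(BJ)/def2-SVP. The rearrangement comes with a -28.2 kcal/mol reaction energy in free energy (low modes after Grimme, 1 atm) between the separate, relaxed molecules of the two sides at ωB97M-V/def2-TZVP//B3LYP-D3(BJ)/def2-SVP in the gas phase. Reaching the saddle point costs a 28.2 kcal/mol barrier in free energy (low modes after Grimme, 1 atm) above the reactant at its lowest located minimum at ωB97M-V/def2-TZVP//B3LYP-D3(BJ)/def2-SVP in the gas phase. Set against that figure, the blind forecast of 27.0 kcal/mol for the barrier in free energy (low modes after Grimme, 1 atm) above the reactant at its lowest located minimum at ωB97M-V/def2-TZVP//B3LYP-D3(BJ)/def2-SVP in the gas phase came out 1.2 kcal/mol too low, which counts as a hit.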